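What bonds change in the step `Fc1ccccc1[C:7]#[N+:3][S-:8].FC(F)(F)[C:1]#[CH:2]>>Fc1ccccc1-[c:7]1[n:3][s:8][cH:2][c:1]1C(F)(F)F`, and what barrier does the calculation give for it? In the nitrile sulfide `Fc1ccccc1[C:7]#[N+:3][S-:8]`, C7 carries an ortho-fluorophenyl group and is triply bonded to N3, which bears the formal positive charge; N3 is bonded in turn to S8, which bears the formal negative charge. In the alkyne `[CH:2]#[C:1]C(F)(F)F`, C1 carries a trifluoromethyl group and C2 carries one hydrogen. As drawn, from left to right, this step is a 1,3-dipolar cycloaddition of a nitrile sulfide to an alkyne.

The reacting ends of the nitrile sulfide are C7 and S8, with N3 between them, and the reacting atoms of the alkyne are C1 and C2, joined by a triple bond. Each molecule has two different ends, and the drawn reaction pairs them in one way: C7 with C1, the carbon bearing the trifluoromethyl group, and S8 with C2, the carbon bearing the hydrogen. Two bonds form, C7-C1 and S8-C2. C7-N3 and C1-C2, each drawn triple in its reactant, are both bonds of the new ring in the product. The nitrogen stays bonded to the sulfur. The fluorine stands on the ring carbon next to the one bonded to C7, and neither that benzene ring nor the trifluoromethyl group changes a bond as drawn. The product `Fc1ccccc1-[c:7]1[n:3][s:8][cH:2][c:1]1C(F)(F)F` holds a new five-membered ring of three carbons, one nitrogen and one sulfur, and it carries no formal charges; C7 bears the aryl group, C1 the trifluoromethyl group and C2 the hydrogen.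

On geometries from B3LYP-D3(BJ)/def2-SVP throughout: electronic energies in the gas phase, with barriers from the separated molecules. Between M06-2X/def2-TZVP and ωB97M-V/def2-TZVP this step's barrier moves by -2.2 kcal/mol: from 8.5 kcal/mol to 6.3 kcal/mol. The class's own record, 322 steps computed alike: a median move of -1.8 kcal/mol, eight of ten from -2.5 kcal/mol to -1.2 kcal/mol: this step lies inside that span. Add the class's median to a barrier at M06-2X/def2-TZVP: in eight of ten or more of these steps the sum lay within 0.7 kcal/mol of the barrier at ωB97M-V/def2-TZVP; on a next step of the class allow for as much. For this step too the sum came within the allowance: 6.7 kcal/mol, 0.4 kcal/mol from its barrier at ωB97M-V/def2-TZVP; with nothing added the two barriers lie 2.2 kcal/mol apart; this step is itself among the 322 steps counted.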